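Look at what sits on the ring in `CO[B:3](OC)[C@@H:1]1[CH:6]=[CH:5][CH:8]=[C:9]1C>>CO[B:3](OC)[C@H:6]1[CH:1]=[C:9](C)[CH:8]=[CH:5]1`: B3, a boron atom with two methoxy groups, is attached to C1, which also bears one hydrogen, and C9, a ring neighbour of C1, bears a methyl group. The step drawn here, read from left to right, is a [1,5]-sigmatropic shift of a boryl group around a cyclopentadiene ring. The reactant `CO[B:3](OC)[C@@H:1]1[CH:6]=[CH:5][CH:8]=[C:9]1C` is a five-membered carbon ring with two double bonds, and C1 is its one saturated carbon. The other ring neighbour of C1 is C6, a doubly bonded carbon with one hydrogen, and this is the carbon that takes up the boron. B3-C6 forms and B3-C1 breaks. Around the ring, C6-C5 drops to a single bond and C8-C9 drops to a single bond, while C1-C9 rises to a double bond and C5-C8 rises to a double bond. In the product `CO[B:3](OC)[C@@H:6]1[CH:5]=[CH:8][C:9](C)=[CH:1]1`, C6 is the saturated carbon, bearing B3 and one hydrogen, and C1 bears one hydrogen and is doubly bonded to the methyl-bearing C9. Electronic energies in the gas phase, barriers from the reactant at its lowest located minimum; both levels on geometries from B3LYP-D3(BJ)/def2-SVP. The barrier of this step: 15.0 kcal/mol at B3LYP/def2-SVP; 15.9 kcal/mol at B3LYP-D3(BJ)/def2-SVP; the move, +0.9 kcal/mol. Its class, 92 steps computed alike, has a median of +0.1 kcal/mol for that change, with eight of ten from -0.9 kcal/mol to +0.8 kcal/mol: this step lies over the upper end of that span. The class's median move, +0.1 kcal/mol, is slight, and the allowance is what counts; for a next step computed alike expect the barrier at B3LYP-D3(BJ)/def2-SVP within 1.0 kcal/mol of its barrier at B3LYP/def2-SVP plus the class's median: among the steps counted the allowance covered eight of ten or more. With nothing added this step's barriers at B3LYP/def2-SVP and at B3LYP-D3(BJ)/def2-SVP lie 0.9 kcal/mol apart; the class's median added gives a sum of 15.1 kcal/mol, 0.8 kcal/mol away: within the allowance; the allowance is the longer of the span's two sides from the median, so a step beyond the end nearer the median can still lie within the allowance. The 92 steps counted include this step.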